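`C/[N+:8]([CH2-:3])=[CH:7]/[C:9](C)=O.OC[C:1]#[CH:4]>>C[N:8]1[CH2:3][CH:4]=[C:1](CO)[C@@H:7]1[C:9](C)=O`

`C/[N+:8]([CH2-:3])=[CH:7]/[C:9](C)=O.CS[C:1]#[CH:4]>>CS[C:1]1=[CH:4][CH2:3][N:8](C)[C@@H:7]1[C:9](C)=O`

The two reactions drawn here belong to one class: read from left to right, each is a 1,3-dipolar cycloaddition of an azomethine ylide to an alkyne.

Same in both the hydroxymethyl member and the methylthio member: the ylide. It is a three-atom chain, C3-N8-C7. C3 is a methylene end with the formal negative charge. N8 has the formal positive charge and a methyl group, and it is double-bonded to C7. C7 has one hydrogen and an acetyl group, attached through its carbonyl carbon C9. The alkyne is also built the same way up to its substituent: C4 is the terminal carbon with its hydrogen, and C1 is the inner one. In both reactions C7-C1 forms and C3-C4 forms, and nothing is drawn as breaking. The one changed group sits on C1, an atom that gains a new bond: a hydroxymethyl group, attached through carbon, in the hydroxymethyl member, and a methylthio group, attached through sulfur, in the methylthio member. Each product is a neutral five-membered ring of N8, C3, C4, C1 and C7. Its one double bond lies between C1 and C4, so the changed group stays on a ring alkene carbon, right beside C7 with its acetyl group.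

Both members' barriers are counted from the separated molecules; the numbers compared are electronic energies in the gas phase; the geometries come from B3LYP-D3(BJ)/def2-SVP for both levels; two barriers that lie 1.0 kcal/mol or less apart count as too close to call.

The hydroxymethyl member comes to a barrier of 4.7 kcal/mol at M06-2X/def2-TZVP, the methylthio member to one of 3.4 kcal/mol; between the two lies a gap of 1.3 kcal/mol, the methylthio member being the lower.

The hydroxymethyl member's barrier stands at 4.5 kcal/mol and the methylthio member's at 3.1 kcal/mol at ωB97M-V/def2-TZVP: the two lie 1.4 kcal/mol apart, and the methylthio member has the lower barrier.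

Between M06-2X/def2-TZVP and ωB97M-V/def2-TZVP the two barriers move by -0.2 kcal/mol (the hydroxymethyl member) and -0.3 kcal/mol (the methylthio member); the methylthio member's barrier less the hydroxymethyl member's makes a gap of -1.3 kcal/mol before the change and of -1.4 kcal/mol after, a move of 0.1 kcal/mol.

Across 77 counted pairs of 77 reactions in this class, the same change of level moves a barrier by 0.6 kcal/mol in the median and a pair's gap by 0.2 kcal/mol, sizes without sign; eight of ten gaps move by 0.3 kcal/mol or less; the order that is called at M06-2X/def2-TZVP, in 51 pairs, stands at ωB97M-V/def2-TZVP in 45, is turned round in none and is too close to call in 6; the count takes in this pair too.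

Should a further pair of this class come up, carry the gap over from M06-2X/def2-TZVP to ωB97M-V/def2-TZVP unchanged and allow 0.3 kcal/mol, which covers eight cases of ten; a single barrier is another matter: its median move, 0.6 kcal/mol, is at least twice the gap's, 0.2 kcal/mol; these numbers leave aside how near either level comes to the truth.

With 0.1 kcal/mol, the move of this pair's gap lies within the allowance of 0.3 kcal/mol; the methylthio member has the lower barrier at M06-2X/def2-TZVP and at ωB97M-V/def2-TZVP alike: the order holds.

How often such an estimate holds was counted on some computed cases of the class; for further cases it may hold less often.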